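The bonds to make and break are read off `[H]/N=[CH:1]\[CH:9]=C.C[NH:5]NN>>[H]/N=[CH:1]\[N:5](C)NN.C=[CH2:9]`: H5-C9 and N5-C1 form, N5-H5 and C1-C9 break. The steps classed with this one are steps that start from two molecules, taken from a public data set and computed anew; they share one pattern of bonds with it: a carbon-hydrogen bond forms, a carbon-nitrogen bond forms, a carbon-carbon bond breaks and a hydrogen-nitrogen bond breaks. In the steps of one class the same bonds change and the same ones share an atom; the members have at most 10 non-hydrogen atoms.

Two small open-chain molecules stand on the left, and neither carries a formal charge. `[H]/N=[CH:1]\[CH:9]=C` is an imine with a vinyl group on its carbon, a chain of four heavy atoms: nitrogen, C1, C9 and a methylene end. The nitrogen carries one hydrogen and a double bond to C1. C1 carries one hydrogen and a single bond to C9. C9 carries one hydrogen and a double bond to the methylene end. `C[NH:5]NN` is a chain of three nitrogens with a methyl group on its end atom, N5. N5 holds that methyl group, the middle nitrogen of the chain and H5; the middle nitrogen bears one hydrogen and the third nitrogen bears two.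

C1, C9, H5 and N5 are the reacting atoms, and at the saddle point they form a ring of four atoms. New in `[H]/N=[CH:1]\[N:5](C)NN` is the bond N5-C1: C1 now bears the imine nitrogen, its hydrogen and N5, and N5 bears the methyl group, the chain nitrogen and C1. New in `C=[CH2:9]`, ethene, is the bond H5-C9, which gives C9 its second hydrogen.

B3LYP-D3(BJ)/def2-SVP for energies, geometries and harmonic frequencies alike, ideal gases at 298.15 K and 1 atm each; in this class two molecules meet at the saddle point, and barriers count from the separated molecules. Three terms lead from the electronic barrier to the free energy of activation: zero-point energy, thermal enthalpy, and minus the temperature times the entropy, each as a change. In electronic energy the barrier is 70.0 kcal/mol, in free energy 79.1 kcal/mol: this step's correction comes to +9.1 kcal/mol. At the saddle point the two partners travel and tumble as one body; the free motion that is lost shows in the entropy term, +12.2 kcal/mol by itself. 88 steps of the class are counted: their median correction is +9.7 kcal/mol, and four of five run from +8.3 kcal/mol to +11.2 kcal/mol; this step's correction lies inside that range. The rule to carry over: electronic barrier plus 9.7 kcal/mol gives the barrier in free energy, within 1.5 kcal/mol for at least four in five counted steps. Tried on this step: 70.0 kcal/mol and 9.7 kcal/mol add up to 79.7 kcal/mol; the calculation gives 79.1 kcal/mol: 0.6 kcal/mol off, inside the margin.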